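Given the step `Fc1ccc(C[N+:2]([B-:3](F)(F)[CH2:7][CH:9]=[CH2:6])=[CH2:4])cc1>>Fc1ccc(C[N:2]([B:3](F)F)[CH2:4][CH2:6][CH:9]=[CH2:7])cc1`, which bonds change, how high is its barrier in two kinds of calculation, and what allowance does a next step of its class take?

The bond to be made is C6-C4, and the bond to be broken is C7-B3. As drawn, from left to right, this step is a transfer of the allyl group from boron to the imine carbon within the adduct of an allylborane with an imine, over a ring of six, giving an aminoborane.

The reactant `[CH2:6]=[CH:9][CH2:7][B-:3](F)(F)[N+:2](=[CH2:4])Cc1ccc(F)cc1` is a neutral molecule with two formal charges, positive on N2 and negative on B3, and these two atoms are bonded to each other. N2 carries three groups: B3, a para-fluorobenzyl group attached through its methylene carbon, and C4, a methylene carbon joined to N2 by a double bond. B3 has four bonds, to N2, to two fluorines and to C7. C7 is the methylene carbon of the allyl group that is attached to boron; it is joined by a single bond to C9, a carbon with one hydrogen, and C9 is joined by a double bond to the terminal methylene carbon C6. In the calculation, the ring of the reacting atoms at the saddle point, N2, B3, C7, C9, C6 and C4, is a boat. Along with the two drawn changes named above, N2-C4 drops to a single bond, C6-C9 drops to a single bond, and C9-C7 rises to a double bond. The product `[CH2:7]=[CH:9][CH2:6][CH2:4][N:2](Cc1ccc(F)cc1)[B:3](F)F` carries no formal charges. New in it is a chain of four carbons on N2, running C4, C6, C9, C7 and ending in a terminal double bond, and B3 now has three bonds, to N2 and to two fluorines.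

Barriers from the reactant at its lowest located minimum, in electronic energy, in the gas phase, on geometries optimised at B3LYP-D3(BJ)/def2-SVP. From B3LYP-D3(BJ)/def2-SVP to B3LYP-D3(BJ)/def2-TZVP this step's barrier goes from 10.2 kcal/mol to 11.6 kcal/mol: by +1.4 kcal/mol. The 192 steps of its class computed alike show +1.4 kcal/mol in the median for that change, eight of ten between +1.0 kcal/mol and +1.9 kcal/mol: this step lies inside that span. On a next step computed alike the B3LYP-D3(BJ)/def2-SVP barrier and the class's median together estimate the barrier that B3LYP-D3(BJ)/def2-TZVP would give, allowance 0.5 kcal/mol: of the steps counted, eight of ten or more bear that out. Left as it stands, this step's 10.2 kcal/mol at B3LYP-D3(BJ)/def2-SVP lies 1.4 kcal/mol from its barrier at B3LYP-D3(BJ)/def2-TZVP; counting the median in, the sum is 11.6 kcal/mol, the distance 0.0 kcal/mol: within the allowance. This step is one of the 192 steps counted.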